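Start with the groups around the reacting atoms, and keep the reaction as drawn in front of you: `COC(OC)[C:9](=[O:7])[CH2:3][Si:1](C)(C)C>>COC(OC)[C:9]([O:7][Si:1](C)(C)C)=[CH2:3]`. As drawn, from left to right, this step is a 1,3-shift of a silyl group from carbon to oxygen.

What do you see on the left? You have a ketone. Its carbonyl carbon, C9, carries the oxygen O7 by a double bond and has two carbon neighbours, with no hydrogen of its own. One neighbour is the unlabelled carbon of a dimethoxymethyl group, which bears two methoxy groups and one hydrogen. The other neighbour is C3, a methylene carbon. What does C3 carry besides its two hydrogens? It carries silicon: Si1 is bonded to C3 and bears three methyl groups, and together they form a trimethylsilyl group.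

How far apart are silicon and oxygen in this drawing? Trace the chain from Si1 through C3 and C9 to O7 and you pass three bonds. Si1 and O7 share no bond in the reactant.

Which bonds must change to reach the right-hand side? There are four, all among these four atoms. The Si1-O7 bond forms. The Si1-C3 bond breaks. C3-C9 rises to a double bond, and C9-O7 drops to a single bond.

What is new in the product? It is a silyl enol ether: O7 now links C9 to Si1, and C3 is a methylene end bearing two hydrogens, doubly bonded to C9. The dimethoxymethyl group stays on C9, and the three methyl groups stay on Si1. One molecule stands on each side of the arrow, and the two are isomers.

Both barriers count from the reactant at its lowest located minimum, at B3LYP-D3(BJ)/def2-SVP in the gas phase, with geometries and harmonic frequencies of that level; in this class one molecule passes through the saddle point. Added here is the change in zero-point energy, the energy that a molecule's vibrations keep even at absolute zero. The barrier goes from 39.0 kcal/mol in electronic energy to 37.8 kcal/mol with zero-point energy: by -1.2 kcal/mol. 135 reactions of the class are counted: their median correction is -1.0 kcal/mol, and four of five run from -1.2 kcal/mol to -0.8 kcal/mol. Among these reactions a correction of -1.0 kcal/mol brought the electronic barrier to the one with zero-point energy, within a margin of 0.2 kcal/mol, in at least four cases in five. Here: 38.0 kcal/mol with the median correction, 37.8 kcal/mol by the calculation: 0.2 kcal/mol apart, inside the margin.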